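`C[N:7]=[N+:2]=[N-:9].CC[C:8](C(=O)OC)=[CH2:6]>>CC[C@@:8]1(C(=O)OC)[N:9]=[N:2][N:7](C)[CH2:6]1`

`C[N:7]=[N+:2]=[N-:9].COC(=O)[C:8](CO)=[CH2:6]>>COC(=O)[C@:8]1(CO)[N:9]=[N:2][N:7](C)[CH2:6]1`

The pair shown is made of two reactions of a single class: from left to right as drawn, a 1,3-dipolar cycloaddition of an azide to an alkene each time.

The single change between the two structures is the group on C8: an ethyl group in the ethyl member, a hydroxymethyl group in the hydroxymethyl member. On the left-hand side of each reaction stand two separate molecules. One is methyl azide, a chain of three nitrogens with the methyl group on N7, N2 in the middle with a formal positive charge, and N9 at the end with a formal negative charge. The other is an alkene with a methylene end, C6, double-bonded to C8, and C8 also carries the methyl ester group. On the right-hand side stands one molecule with a five-membered ring, running C6, N7, N2, N9, C8 and back to C6. The right-hand side has two bonds that the left-hand side has not: N7-C6 forms and N9-C8 forms. C6-C8 drops to a single bond, N7-N2 drops to a single bond, and the formal charges on N2 and N9 are gone. The changed group stands directly on C8, an atom whose bonds change: on the left-hand side C8 is an alkene carbon, on the right-hand side a ring carbon bonded to N9.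

Reactants and products keep the structures optimised at B3LYP-D3(BJ)/def2-SVP, at whichever level their energy is computed; both reaction energies are defined alike: the difference between the separate, relaxed molecules of the two sides, with the left-hand side subtracted; neither the kind of energy nor the medium changes: each number is an electronic reaction energy in the gas phase; lower means further towards the negative; at 1.0 kcal/mol or less apart, two reaction energies are too close to call.

At B3LYP-D3(BJ)/def2-SVP the ethyl member shows a reaction energy of -27.1 kcal/mol, the hydroxymethyl member one of -28.7 kcal/mol; the two differ by 1.6 kcal/mol, with the hydroxymethyl member the lower.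

The ethyl member's reaction energy at ωB97M-V/def2-TZVP amounts to -30.2 kcal/mol, the hydroxymethyl member's to -31.3 kcal/mol, so that the hydroxymethyl member lies 1.1 kcal/mol lower.

Run the hydroxymethyl member's reaction forwards and the ethyl member's backwards, on paper: the energy of that exchange is the hydroxymethyl member's reaction energy less the ethyl member's.

On going from B3LYP-D3(BJ)/def2-SVP to ωB97M-V/def2-TZVP the reaction energy of the ethyl member shifts by -3.1 kcal/mol, the one of the hydroxymethyl member by -2.6 kcal/mol; with its sign, the difference is -1.6 kcal/mol before and -1.1 kcal/mol after the change, 0.5 kcal/mol apart.

From 505 reactions of this class 490 pairs were formed and counted: this change of level shifts a reaction energy by 2.9 kcal/mol and the difference within a pair by 0.4 kcal/mol, median sizes; in eight pairs out of ten the difference changes by at most 0.9 kcal/mol; a lower member is named at B3LYP-D3(BJ)/def2-SVP in 350 pairs; at ωB97M-V/def2-TZVP that member stays lower in 297, gives way in 3, and the call is too close in 50; this pair is part of that count.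

Given a further pair from this class, take the difference at ωB97M-V/def2-TZVP to be its value at B3LYP-D3(BJ)/def2-SVP: within 0.9 kcal/mol of that value eight times out of ten; the lower member stays the lower in 297 of 350 pairs that can be ranked; for a single reaction energy the median shift is 2.9 kcal/mol, two times the difference's 0.4 kcal/mol or more; the 0.9 kcal/mol reflects how the differences scatter, not how accurate either level is.

For this pair the rule is off by 0.5 kcal/mol, a miss within the 0.9 kcal/mol that covers eight pairs in ten; and the hydroxymethyl member keeps the lower reaction energy from B3LYP-D3(BJ)/def2-SVP to ωB97M-V/def2-TZVP.

How often such an estimate holds was counted on some computed cases of the class; for further cases it may hold less often.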